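On the left of `O=c1o[cH:7][cH:9][cH:3][cH:5]1.F[CH:6]=[CH2:4]>>O=C1O[C@@H:7]2[CH:9]=[CH:3][C@H:5]1[C@@H:6](F)[CH2:4]2`, the ring oxygen sits on C7, the carbonyl carbon of the ring sits on C5, the fluorine sits on C6, and C4 is a methylene end. As drawn, from left to right, this step is a Diels-Alder reaction of a 2-pyrone with an alkene. The molecule `O=c1[cH:5][cH:3][cH:9][cH:7]o1` is a six-membered ring of five carbons and one oxygen, with a carbonyl group on one of the carbons. Its carbons C7, C9, C3 and C5 each carry one hydrogen, and it is drawn here with double bonds at C7-C9 and C3-C5, linked by the single bond C3-C9. The partner `[CH2:4]=[CH:6]F` is a two-carbon alkene with one fluorine and three hydrogens. The right side holds one bridged molecule, `O=C1O[C@@H:7]2[CH:9]=[CH:3][C@H:5]1[C@@H:6](F)[CH2:4]2`. Two bonds form: C5-C6 and C7-C4 are the new bonds. C3-C9 rises to a double bond. C5-C3 drops to a single bond. C9-C7 drops to a single bond. C6-C4 drops to a single bond. In the product, C5 and C7 are bridgeheads, each with one hydrogen, joined by three bridges of two atoms: the carbonyl carbon with the ring oxygen, C3 with C9, and C6 with C4. C6 bears the fluorine and one hydrogen. C5, C6 and C7 are drawn as stereocentres.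

All energies are electronic energies in the gas phase; only the level of the energy changes: the geometries are those of B3LYP-D3(BJ)/def2-SVP; each reaction energy is taken between the separate, relaxed molecules of the two sides. At B3LYP/def2-SVP this step's reaction energy is -20.4 kcal/mol; at B3LYP-D3(BJ)/def2-SVP it is -27.1 kcal/mol; that is a shift of -6.7 kcal/mol. In this class, with 317 steps counted, the median shift is -10.4 kcal/mol and eight of ten fall between -12.2 kcal/mol and -8.8 kcal/mol; this step is among those counted and lies over that span. As to a further step of the class, the reaction energy at B3LYP-D3(BJ)/def2-SVP is estimated as the one at B3LYP/def2-SVP less 10.4 kcal/mol, allowing 1.8 kcal/mol (how far the span above reaches from its median); what the margin covers is the shift's spread among the counted steps, not the error of either level. Applied to this step, the rule turns -20.4 kcal/mol into -30.8 kcal/mol (less 10.4 kcal/mol); the calculation at B3LYP-D3(BJ)/def2-SVP has -27.1 kcal/mol, a gap of 3.7 kcal/mol, outside the margin.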